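`CC[n:8]1[n:7][c:3](C(OC)OC)[o:2][c:6]1=O`

I start with the groups. An ethyl group sits on N8. A dimethoxymethyl group sits on C3. C6 carries a carbonyl oxygen and is bonded to O2 and N8. O2 is also bonded to C3, and N7 sits between C3 and N8. The ring has five atoms.

Here is the step as drawn: `CC[n:8]1[n:7][c:3](C(OC)OC)[o:2][c:6]1=O>>CC[N-:8][N+:7]#[C:3]C(OC)OC.O=[C:6]=[O:2]`.

As drawn, from left to right, this step is a loss of carbon dioxide from a 1,3,4-oxadiazol-2(3H)-one to a nitrile imine.

I read the changes off the drawing. Two bonds break, C3-O2 and N8-C6. C6-O2 rises to a double bond. C3-N7 gains triple-bond character.

What should this cost? The forecaster reasoned that neither group would delocalise charge in the dipole. It reasoned that the nitrile imine would be an unstabilised, high-energy species. Carbon dioxide should be an excellent leaving fragment. The forecaster argued that two strong bonds would be traded for one extra pi bond in each fragment. The forecaster concluded that the step would be uphill in electronic energy. The barrier was expected to lie well above the product. The forecaster reasoned that the ring would have to distort considerably before the two fragments could develop enough to compensate.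

I need a number now. The level is ωB97M-V/def2-TZVP//B3LYP-D3(BJ)/def2-SVP in the gas phase and the energies are given in electronic energy, unless something else is named; a barrier is counted from the reactant at its lowest located minimum.

The climb comes out as a 61.6 kcal/mol barrier in electronic energy above the reactant at its lowest located minimum at ωB97M-V/def2-TZVP//B3LYP-D3(BJ)/def2-SVP in the gas phase.

The blind forecast of 40.0 kcal/mol for the barrier in electronic energy above the reactant at its lowest located minimum at ωB97M-V/def2-TZVP//B3LYP-D3(BJ)/def2-SVP in the gas phase came out 21.6 kcal/mol too low.

I move through the kinds of energy in turn. Zero-point energy comes in, and I write down a 58.4 kcal/mol barrier in electronic energy with zero-point energy above the reactant at its lowest located minimum at ωB97M-V/def2-TZVP//B3LYP-D3(BJ)/def2-SVP in the gas phase.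

The enthalpy of activation is the difference in enthalpy between the saddle point and the reactant. For this step I have a 59.0 kcal/mol barrier in enthalpy above the reactant at its lowest located minimum at ωB97M-V/def2-TZVP//B3LYP-D3(BJ)/def2-SVP in the gas phase.

Free energy is next, and I note a 57.3 kcal/mol barrier in free energy (harmonic, 1 atm) above the reactant at its lowest located minimum at ωB97M-V/def2-TZVP//B3LYP-D3(BJ)/def2-SVP in the gas phase. The treatment of low modes comes after that, with a 57.6 kcal/mol barrier in free energy (low modes after Grimme, 1 atm) above the reactant at its lowest located minimum at ωB97M-V/def2-TZVP//B3LYP-D3(BJ)/def2-SVP in the gas phase.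

One more choice remains, the standard state. The harmonic count gives a 57.3 kcal/mol barrier in free energy (harmonic, 1 M) above the reactant at its lowest located minimum at ωB97M-V/def2-TZVP//B3LYP-D3(BJ)/def2-SVP in the gas phase. The Grimme count gives a 57.6 kcal/mol barrier in free energy (low modes after Grimme, 1 M) above the reactant at its lowest located minimum at ωB97M-V/def2-TZVP//B3LYP-D3(BJ)/def2-SVP in the gas phase.

Now the starting point of the count. Here I take a 61.6 kcal/mol barrier in electronic energy above the minimum at the reactant end of the path at ωB97M-V/def2-TZVP//B3LYP-D3(BJ)/def2-SVP in the gas phase.

Where does the step lead? The path has a reaction energy of 44.1 kcal/mol in electronic energy between the minima at the two ends of the path at ωB97M-V/def2-TZVP//B3LYP-D3(BJ)/def2-SVP in the gas phase. I also note a reaction energy of 38.4 kcal/mol in electronic energy between the minima at the two ends of the path at B3LYP-D3(BJ)/def2-SVP in the gas phase. The step has a reaction energy of 49.6 kcal/mol in electronic energy between the separate, relaxed molecules of the two sides at ωB97M-V/def2-TZVP//B3LYP-D3(BJ)/def2-SVP in the gas phase.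

The blind forecast of 18.0 kcal/mol for the reaction energy in electronic energy between the separate, relaxed molecules of the two sides at ωB97M-V/def2-TZVP//B3LYP-D3(BJ)/def2-SVP in the gas phase came out 31.6 kcal/mol too low.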